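`C[C:7]1=[CH:4][C@H:10]2[C:3](=O)[O:9][C@@H:5]1[CH:11]=[C:8]2c1ccccn1>>C[c:7]1[cH:4][cH:10][c:8](-c2ccccn2)[cH:11][cH:5]1.O=[C:3]=[O:9]`

`CC(C)(C)[C:8]1=[CH:11][C@H:5]2[C:7](C)=[CH:4][C@@H:10]1[C:3](=O)[O:9]2>>CC(C)(C)[c:8]1[cH:10][cH:4][c:7](C)[cH:5][cH:11]1.O=[C:3]=[O:9]`

Taken from left to right as drawn, the one reaction is a retro-Diels-Alder loss of carbon dioxide from the bicyclic adduct of a 2-pyrone and an alkyne and so is the other.

Both reactions have one molecule on the left-hand side and two on the right-hand side, and the same labelled skeleton runs through both. On the left, the bridgehead atoms C10 and C5 are joined by three bridges of two atoms each: C4 and C7, doubly bonded, with a methyl group on C7; C8 and C11, also doubly bonded; and C3 and O9, where C3 carries a carbonyl oxygen and O9 is the ring oxygen of an ester linkage. On the right stand carbon dioxide, made of C3, O9 and the carbonyl oxygen, and a benzene ring of the six carbons C7, C4, C10, C8, C11 and C5. Two bonds of the left-hand side are gone on the right: C10-C3 and C5-O9. The bond O9-C3 rises to a double bond. The bonds C10-C4, C10-C8, C7-C5 and C5-C11, single on the left, are bonds of the benzene ring on the right, and so are C4-C7 and C8-C11, double on the left. The one group that differs stands on C8: the 2-pyridyl member has a 2-pyridyl ring there, bound through its carbon next to nitrogen, and the tert-butyl member has a tert-butyl group. On the left-hand side this group sits on an alkene carbon next to C10, one of the two atoms that lose a bond to the bridge of C3 and O9, and two bonds from C5, the other such atom. On the right-hand side it sits on the ring carbon C8, para to the methyl-bearing C7.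

Only the level changes; the reaction energies stay electronic and in the gas phase; reactants and products keep the structures optimised at B3LYP-D3(BJ)/def2-SVP, at whichever level their energy is computed; lower means further towards the negative; at 1.0 kcal/mol or less apart, two reaction energies are too close to call; one definition serves both members: right-hand side less left-hand side, taken between the separate, relaxed molecules of the two sides.

Taken at B3LYP/def2-SVP, the reaction energy is -50.3 kcal/mol in the 2-pyridyl member's case and -48.2 kcal/mol in the tert-butyl member's: the 2-pyridyl member is lower in reaction energy by 2.1 kcal/mol.

At B3LYP-D3(BJ)/def2-SVP the reaction energy of the 2-pyridyl member is -44.7 kcal/mol and that of the tert-butyl member -42.2 kcal/mol: the 2-pyridyl member is lower in reaction energy by 2.5 kcal/mol.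

The difference, the tert-butyl member's reaction energy less the 2-pyridyl member's, is what a formal exchange would cost or give: the tert-butyl member's reaction forwards together with the 2-pyridyl member's backwards.

The step from B3LYP/def2-SVP to B3LYP-D3(BJ)/def2-SVP changes the reaction energy of the 2-pyridyl member by +5.6 kcal/mol and that of the tert-butyl member by +6.0 kcal/mol; the difference between the two changes by 0.4 kcal/mol, from +2.1 kcal/mol to +2.5 kcal/mol.

For this class the count runs over 326 pairs, which draw on 245 reactions: a pair's difference changes by a median of 0.2 kcal/mol, against 5.8 kcal/mol for a reaction energy alone, both as sizes; in eight pairs out of ten the change is 0.4 kcal/mol or less; of 248 pairs with a lower member at B3LYP/def2-SVP, that member is still the lower at B3LYP-D3(BJ)/def2-SVP in 236, the other one in none, and the call is too close in 12; this pair is part of that count.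

For a pair of the class that was not counted, estimate the difference at B3LYP-D3(BJ)/def2-SVP by the one at B3LYP/def2-SVP; eight times out of ten the two lie within 0.4 kcal/mol; of the 248 ranked pairs the ranking survives in 236; one reaction energy alone shifts by 5.8 kcal/mol in the median, at least double the 0.2 kcal/mol of a difference; the counts compare one setting with the other and give no verdict on either level.

This pair's own difference changes by 0.4 kcal/mol between the two settings, within the rule's 0.4 kcal/mol; at B3LYP/def2-SVP as at B3LYP-D3(BJ)/def2-SVP, the lower reaction energy belongs to the 2-pyridyl member.

How often such an estimate holds was counted on some computed cases of the class; for further cases it may hold less often.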